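Which bonds have to be made and broken in `C[N-:1][N+:3]#[C:9]c1ccc(F)cc1.C=[C:5]=[CH2:2]>>C=[C:5]1[N:1](C)[N:3]=[C:9](c2ccc(F)cc2)[CH2:2]1`, and how far does its barrier depend on the kind of calculation?

As drawn, from left to right, this step is a 1,3-dipolar cycloaddition of a nitrile imine to an alkene. Two bonds have to be made: C9-C2 and N1-C5. No bond breaks outright; the other changes you can read off the drawing are changes of bond order.

Take the two molecules one at a time. The nitrile imine, `C[N-:1][N+:3]#[C:9]c1ccc(F)cc1`, offers a chain of three reacting atoms: N1, N3 and C9. N1 carries the methyl group and the formal negative charge. N3 stands in the middle of the chain, carries the formal positive charge and is joined to C9 by a triple bond. C9 carries a phenyl ring with a fluorine para to the point of attachment, and it has no hydrogen.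

The other partner, `C=[C:5]=[CH2:2]`, is allene: three carbons in a row, with two double bonds sharing the middle carbon, C5. C2 is one of its two methylene ends. The other methylene end is unlabelled and keeps its double bond to C5.

So C9 takes up the methylene end C2, and N1 takes up the middle carbon C5. In the same step, C9-N3 goes from a triple bond to a double bond, and C2-C5 drops to a single bond.

What is new in the product, `C=[C:5]1[CH2:2][C:9](c2ccc(F)cc2)=[N:3][N:1]1C`, is a five-membered ring with no formal charges. Its ring carbon C2 is now a methylene group between C9 and C5, and C5 bears an exocyclic methylene group.

Electronic energies in the gas phase, barriers from the separated molecules; both levels on geometries from B3LYP-D3(BJ)/def2-SVP. This step's barrier reads 11.1 kcal/mol at B3LYP/def2-SVP and 4.6 kcal/mol at B3LYP-D3(BJ)/def2-SVP, a move by -6.5 kcal/mol. Among the 173 steps of its class computed alike the median move is -6.6 kcal/mol; between -7.9 kcal/mol and -5.7 kcal/mol lie eight of ten: this step lies inside that span. Add the class's median to a barrier at B3LYP/def2-SVP: in eight of ten or more of these steps the sum lay within 1.3 kcal/mol of the barrier at B3LYP-D3(BJ)/def2-SVP; on a next step of the class allow for as much. For this step too the sum came within the allowance: 4.5 kcal/mol, 0.1 kcal/mol from its barrier at B3LYP-D3(BJ)/def2-SVP; without the median added the miss is 6.5 kcal/mol; this step is one of the 173 steps counted.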